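I begin with the step as drawn: `FC(F)[CH2:5][OH:4].C[C:3](c1c(F)c(F)c(F)c(F)c1F)=[O:6]>>FC(F)[CH:5]=[O:4].C[C@H:3](c1c(F)c(F)c(F)c(F)c1F)[OH:6]`. On the left, C5 carries O4, H5, a further hydrogen and a difluoromethyl group. O4 carries H4. C3 carries a methyl group and a pentafluorophenyl ring, and it is double-bonded to O6.

Now the bonds. H5 has to leave C5 and land on C3: H5-C5 breaks and H5-C3 forms. H4 has to leave O4 and land on O6: O4-H4 breaks and H4-O6 forms. So two bonds form and two break. C5-O4 rises to a double bond, and C3-O6 drops to a single bond. The step drawn here, read from left to right, is an uncatalysed transfer of two hydrogens from an alcohol to a carbonyl group.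

I fix the structures next. The saddle point and the minima on both sides were optimised at B3LYP-D3(BJ)/def2-SVP, in gas phase. Every other level is a single point on those structures. Three questions are open. How high is the barrier at that level? What is the reaction energy? How far does each number differ at the other levels?

Unless the sentence names something else, read every energy as electronic energy at B3LYP-D3(BJ)/def2-SVP in the gas phase and every barrier as measured from the separated molecules. For the saddle point, the calculation finds a barrier of 23.9 kcal/mol at B3LYP-D3(BJ)/def2-SVP in the gas phase, in electronic energy, above the separated molecules. For the two sides of the step, I have an 8.9 kcal/mol reaction energy at B3LYP-D3(BJ)/def2-SVP in the gas phase, in electronic energy, between the separate, relaxed molecules of the two sides.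

I take the other levels by their names, one functional after another and one basis set after another. I remove the dispersion term and keep the basis set. What is the barrier now? This step comes to a barrier of 30.9 kcal/mol at B3LYP/def2-SVP//B3LYP-D3(BJ)/def2-SVP in the gas phase, in electronic energy, above the separated molecules. Beside it stands a 9.4 kcal/mol reaction energy at B3LYP/def2-SVP//B3LYP-D3(BJ)/def2-SVP in the gas phase, in electronic energy, between the separate, relaxed molecules of the two sides. At B3LYP-D3(BJ)/def2-SVP, in electronic energy, the D3(BJ) dispersion term lowers the barrier, counted from the separated molecules, by 7.0 kcal/mol.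

I leave the dispersion term out and change the basis set. What does B3LYP/6-31G(d) give? I get a barrier of 34.1 kcal/mol at B3LYP/6-31G(d)//B3LYP-D3(BJ)/def2-SVP in the gas phase, in electronic energy, above the separated molecules. The two sides come out with a 9.8 kcal/mol reaction energy at B3LYP/6-31G(d)//B3LYP-D3(BJ)/def2-SVP in the gas phase, in electronic energy, between the separate, relaxed molecules of the two sides. Going from B3LYP-D3(BJ)/def2-SVP to B3LYP/6-31G(d)//B3LYP-D3(BJ)/def2-SVP, in electronic energy in the gas phase, raises the barrier, counted from the separated molecules, by 10.2 kcal/mol.

The dispersion term comes back, and the basis set changes again. What does B3LYP-D3(BJ)/def2-TZVP give? Now I have a barrier of 30.8 kcal/mol at B3LYP-D3(BJ)/def2-TZVP//B3LYP-D3(BJ)/def2-SVP in the gas phase, in electronic energy, above the separated molecules. With it goes an 8.4 kcal/mol reaction energy at B3LYP-D3(BJ)/def2-TZVP//B3LYP-D3(BJ)/def2-SVP in the gas phase, in electronic energy, between the separate, relaxed molecules of the two sides. Going from B3LYP-D3(BJ)/def2-SVP to B3LYP-D3(BJ)/def2-TZVP//B3LYP-D3(BJ)/def2-SVP, in electronic energy in the gas phase, raises the barrier, counted from the separated molecules, by 6.9 kcal/mol.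

One functional remains, with two basis sets. The structures stay as they were. What does M06-2X/6-31G(d) give? The saddle point stands at a barrier of 31.0 kcal/mol at M06-2X/6-31G(d)//B3LYP-D3(BJ)/def2-SVP in the gas phase, in electronic energy, above the separated molecules. The two sides come out with a 9.2 kcal/mol reaction energy at M06-2X/6-31G(d)//B3LYP-D3(BJ)/def2-SVP in the gas phase, in electronic energy, between the separate, relaxed molecules of the two sides. Going from B3LYP-D3(BJ)/def2-SVP to M06-2X/6-31G(d)//B3LYP-D3(BJ)/def2-SVP, in electronic energy in the gas phase, raises the barrier, counted from the separated molecules, by 7.1 kcal/mol.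

That leaves M06-2X/def2-TZVP. Its calculation yields a barrier of 33.6 kcal/mol at M06-2X/def2-TZVP//B3LYP-D3(BJ)/def2-SVP in the gas phase, in electronic energy, above the separated molecules. For the two sides, I note an 8.4 kcal/mol reaction energy at M06-2X/def2-TZVP//B3LYP-D3(BJ)/def2-SVP in the gas phase, in electronic energy, between the separate, relaxed molecules of the two sides. Going from B3LYP-D3(BJ)/def2-SVP to M06-2X/def2-TZVP//B3LYP-D3(BJ)/def2-SVP, in electronic energy in the gas phase, raises the barrier, counted from the separated molecules, by 9.7 kcal/mol.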